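How high is the barrier for this step, and how does that number look at other levels of theory?

Let us begin with the ring of atoms in which the bonds change, and read it from the reaction as drawn: `[CH2:4]=[S+:5][O-:7].C[C:8]#[C:6]c1cccnc1>>C[C:8]1=[C:6](c2cccnc2)[CH2:4][S:5][O:7]1`. At the saddle point the reacting atoms C4, S5, O7, C8 and C6 form a ring of five atoms.

Go round that ring by hand. The partner `[CH2:4]=[S+:5][O-:7]` has a double bond from C4 to S5, and S5 is also bonded to O7; the drawing puts a formal plus charge on S5 and a formal minus charge on O7. The partner `C[C:8]#[C:6]c1cccnc1` brings the triple bond C6-C8, with the pyridine ring on C6 and the methyl group on C8. In the product, `C[C:8]1=[C:6](c2cccnc2)[CH2:4][S:5][O:7]1`, both formal charges are gone. Two bonds form: C4-C6 forms, and O7-C8 forms. C4-S5 drops to a single bond. C6-C8 is drawn as a double bond in the product, with the pyridine ring and the methyl group still on their carbons. As drawn, from left to right, this step is a 1,3-dipolar cycloaddition of a sulfine (a thiocarbonyl oxide) to an alkyne.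

The saddle point and the minima on both sides were optimised at B3LYP-D3(BJ)/def2-SVP, in the gas phase. Every other level here is a single point on those structures. That leaves three open questions. How high does the saddle point lie above the complex at each level? What reaction energy goes with each level? And how far does each other level stand from the level of the optimisation?

For the energies, barriers are counted from the complex of the two partners; unless something else is named they are given in electronic energy, in the gas phase, at B3LYP-D3(BJ)/def2-SVP. The starting value is a barrier of 21.5 kcal/mol in electronic energy above the complex of the two partners at B3LYP-D3(BJ)/def2-SVP in the gas phase. Staying with that basis set, one single point yields a barrier of 23.5 kcal/mol in electronic energy above the complex of the two partners at B3LYP/def2-SVP//B3LYP-D3(BJ)/def2-SVP in the gas phase. Now a change of basis set: the next single point has a barrier of 20.6 kcal/mol in electronic energy above the complex of the two partners at B3LYP-D3(BJ)/6-31G(d)//B3LYP-D3(BJ)/def2-SVP in the gas phase. Two further levels remain, each with a functional and a basis set of its own. The first of them brings a barrier of 28.5 kcal/mol in electronic energy above the complex of the two partners at M06-2X/def2-TZVP//B3LYP-D3(BJ)/def2-SVP in the gas phase. The second brings a barrier of 25.0 kcal/mol in electronic energy above the complex of the two partners at ωB97X-D/6-311+G(d,p)//B3LYP-D3(BJ)/def2-SVP in the gas phase.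

Now the reaction energies, taken in the same sequence. The optimisation's own level comes with a reaction energy in electronic energy between the minima at the two ends of the path at B3LYP-D3(BJ)/def2-SVP in the gas phase that comes to -54.9 kcal/mol. Next stands a reaction energy in electronic energy between the minima at the two ends of the path at B3LYP/def2-SVP//B3LYP-D3(BJ)/def2-SVP in the gas phase that comes to -52.7 kcal/mol. The change of basis set brings a reaction energy in electronic energy between the minima at the two ends of the path at B3LYP-D3(BJ)/6-31G(d)//B3LYP-D3(BJ)/def2-SVP in the gas phase that comes to -54.7 kcal/mol. The two remaining levels have a reaction energy in electronic energy between the minima at the two ends of the path at M06-2X/def2-TZVP//B3LYP-D3(BJ)/def2-SVP in the gas phase that comes to -45.8 kcal/mol and a reaction energy in electronic energy between the minima at the two ends of the path at ωB97X-D/6-311+G(d,p)//B3LYP-D3(BJ)/def2-SVP in the gas phase that comes to -54.3 kcal/mol.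

That leaves the shifts of the barrier, again level by level. Begin with the single point on the basis set of the optimisation: going from B3LYP-D3(BJ)/def2-SVP to B3LYP/def2-SVP//B3LYP-D3(BJ)/def2-SVP, in electronic energy in the gas phase, raises the barrier, counted from the complex of the two partners, by 1.9 kcal/mol. Then the change of basis set: going from B3LYP-D3(BJ)/def2-SVP to B3LYP-D3(BJ)/6-31G(d)//B3LYP-D3(BJ)/def2-SVP, in electronic energy in the gas phase, moves the barrier, counted from the complex of the two partners, by 0.9 kcal/mol, which counts as about the same. For the third single point, going from B3LYP-D3(BJ)/def2-SVP to M06-2X/def2-TZVP//B3LYP-D3(BJ)/def2-SVP, in electronic energy in the gas phase, raises the barrier, counted from the complex of the two partners, by 7.0 kcal/mol. And for the fourth, going from B3LYP-D3(BJ)/def2-SVP to ωB97X-D/6-311+G(d,p)//B3LYP-D3(BJ)/def2-SVP, in electronic energy in the gas phase, raises the barrier, counted from the complex of the two partners, by 3.5 kcal/mol.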